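`C[B:9](C)[CH2:4][C:5](C1CCCC1)=[O:7]`

Boron B9 carries two methyl groups and sits on the methylene carbon C4, which is joined to the carbonyl carbon C5; C5 also bears O7 and a cyclopentyl ring, as in `C[B:9](C)[CH2:4][C:5](C1CCCC1)=[O:7]`. The full step is `C[B:9](C)[CH2:4][C:5](C1CCCC1)=[O:7]>>C[B:9](C)[O:7][C:5](C1CCCC1)=[CH2:4]`.

As drawn, from left to right, this step is a 1,3-shift of boron from carbon to oxygen in an alpha-boryl ketone.

Which bonds change? B9-O7 forms and B9-C4 breaks; C5-O7 drops to a single bond and C4-C5 rises to a double bond.

Which way should the energy go? The forecaster reasoned that boron would strongly favour oxygen. A boron-oxygen bond should be much stronger than a boron-carbon bond, with oxygen lone pairs donating into the empty p orbital on boron. Trading a carbon-oxygen double bond for a carbon-carbon double bond should cost energy, but the forecaster judged that the boron-oxygen gain would outweigh that cost. It expected an exothermic step.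

And what should the climb be like? The forecaster reasoned that the carbonyl oxygen could reach boron easily by rotation about C4-C5. Breaking and forming at the one boron centre should run in concert, and the empty p orbital should accept density from oxygen as the carbon bond lengthens. The forecaster expected a facile shift.

How high is the barrier, then? Barriers are counted from the reactant at its lowest located minimum; unless something else is named they are given in electronic energy, in the gas phase, at ωB97M-V/def2-TZVP//B3LYP-D3(BJ)/def2-SVP. The calculation finds a barrier of 10.1 kcal/mol in electronic energy above the reactant at its lowest located minimum at ωB97M-V/def2-TZVP//B3LYP-D3(BJ)/def2-SVP in the gas phase. The blind forecast of 15.0 kcal/mol for the barrier in electronic energy above the reactant at its lowest located minimum at ωB97M-V/def2-TZVP//B3LYP-D3(BJ)/def2-SVP in the gas phase came out 4.9 kcal/mol too high.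

Does the count depend on where it starts? This path offers a second starting point, and from there the saddle point stands at a barrier of 9.1 kcal/mol in electronic energy above the minimum at the reactant end of the path at ωB97M-V/def2-TZVP//B3LYP-D3(BJ)/def2-SVP in the gas phase.

What do other functionals give for the same saddle point? On the geometries optimised at B3LYP-D3(BJ)/def2-SVP, the saddle point's and those of the minima on both sides, the barrier in electronic energy above the reactant at its lowest located minimum in the gas phase comes to 11.8 kcal/mol at B3LYP-D3(BJ)/def2-SVP, 10.0 kcal/mol at PBE0-D3(BJ)/def2-TZVP, 12.9 kcal/mol at ωB97X-D/def2-TZVP and 10.1 kcal/mol at ωB97M-V/def2-TZVP. Two shifts belong beside these values. Set against B3LYP-D3(BJ)/def2-SVP, PBE0-D3(BJ)/def2-TZVP//B3LYP-D3(BJ)/def2-SVP lowers the barrier, counted from the reactant at its lowest located minimum, by 1.8 kcal/mol, both in electronic energy in the gas phase. In the other direction, set against B3LYP-D3(BJ)/def2-SVP, ωB97X-D/def2-TZVP//B3LYP-D3(BJ)/def2-SVP raises the barrier, counted from the reactant at its lowest located minimum, by 1.1 kcal/mol, both in electronic energy in the gas phase.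

Where does the step lead? The path closes with a -16.3 kcal/mol reaction energy in electronic energy between the minima at the two ends of the path at ωB97M-V/def2-TZVP//B3LYP-D3(BJ)/def2-SVP in the gas phase. The geometry's own level reports a -16.7 kcal/mol reaction energy in electronic energy between the minima at the two ends of the path at B3LYP-D3(BJ)/def2-SVP in the gas phase. The separate molecules show a -16.2 kcal/mol reaction energy in electronic energy between the separate, relaxed molecules of the two sides at ωB97M-V/def2-TZVP//B3LYP-D3(BJ)/def2-SVP in the gas phase. The blind forecast of -20.0 kcal/mol for the reaction energy in electronic energy between the separate, relaxed molecules of the two sides at ωB97M-V/def2-TZVP//B3LYP-D3(BJ)/def2-SVP in the gas phase came out 3.8 kcal/mol too low.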